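How high is the barrier that separates the two sides of `CC[C:5]([CH2:1]C)([O-:6])[C:7](COC)=[O:9]>>CC[C:5](=[O:6])[C@@:7](COC)([CH2:1]C)[O-:9]`?

The step drawn here, read from left to right, is an alpha-ketol rearrangement of an alkoxide, a carbon group passing from the carbinol carbon to the carbonyl carbon.

What has to change in the structures? On the left, C5 carries the negatively charged oxygen O6, a second ethyl group that stays in place, the ethyl group attached through C1, and C7. C7 is a carbonyl carbon, double-bonded to O9 and carrying a methoxymethyl group. Reading across the arrow, C1-C7 forms and C5-C1 breaks. One bond forms and one breaks. O6-C5 rises to a double bond, and C7-O9 drops to a single bond. The negative charge, drawn on O6 on the left, is drawn on O9 on the right.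

How far is C1 from its old and new neighbours at the saddle point? The optimised structure has lengths of 2.15 Å for C1-C7 and 2.16 Å for C5-C1 at the transition state. The two ends of the path have C5-C1 at 1.57 Å at the reactant end of the path and C1-C7 at 1.55 Å at the product end of the path.

How far has each of these two bonds come in electronic terms? The charges are IAO charges and the bond orders are of Wiberg's kind, in the IAO basis, at B3LYP-D3(BJ)/ma-def2-SVP (with p functions on hydrogen). The saddle point has C1-C7 with a bond order of 0.33 at the transition state and C5-C1 with a bond order of 0.35. C1-C7 has covered 34% of the way to its product bond order, and C5-C1 has covered 62% of the way to its product bond order. C5-C1 is further along than C1-C7 at the transition state.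

And the two carbon-oxygen bonds? The same structure has O6-C5 with a bond order of 1.43 at the transition state and C7-O9 with a bond order of 1.46.

What charge does the travelling carbon carry? The calculation places -0.25 e on C1 at the reactant end of the path and -0.33 e on C1 at the transition state. The carbon it departs from has 0.22 e on C5 at the reactant end of the path and 0.29 e on C5 at the transition state. The carbon it arrives at has 0.36 e on C7 at the reactant end of the path and 0.28 e on C7 at the transition state.

Where between reactant and product does this structure lie? The two forming and breaking bonds have made 48% of their change in bond order on average. The saddle point is central, and along the path the bonds change in one stage.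

Now the height of the pass. For the energies, the level is PBE0-D3(BJ)/def2-TZVP//B3LYP-D3(BJ)/ma-def2-SVP (with p functions on hydrogen) in a conductor-like polarizable continuum model of water, the energies are given in electronic energy and a barrier is counted from the reactant at its lowest located minimum, unless something else is named; the geometries were optimised in that medium too. The climb comes out as a barrier that comes to 19.6 kcal/mol above the reactant at its lowest located minimum, in electronic energy at PBE0-D3(BJ)/def2-TZVP//B3LYP-D3(BJ)/ma-def2-SVP (with p functions on hydrogen) in a conductor-like polarizable continuum model of water.

What does the surrounding medium do to the barrier? Going from the gas phase to a conductor-like polarizable continuum model of water at B3LYP-D3(BJ)/ma-def2-SVP (with p functions on hydrogen), both on the geometries optimised in a conductor-like polarizable continuum model of water, in electronic energy, raises the barrier, counted from the reactant at its lowest located minimum, by 5.0 kcal/mol.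

Where does the step end? It closes with a reaction energy of -2.8 kcal/mol between the reactant and the product, each at its lowest located minimum, in electronic energy at PBE0-D3(BJ)/def2-TZVP//B3LYP-D3(BJ)/ma-def2-SVP (with p functions on hydrogen) in a conductor-like polarizable continuum model of water.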